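In `COC(=O)[C:4](/[CH:8]=[N:9]/COC(C)=O)=[N+:2]=[N-:7]>>COC(=O)[c:4]1[cH:8][n:9](COC(C)=O)[n:7][n:2]1` the one bond to be made is N9-N7, and no bond is drawn as broken outright: C8-C4 rises to a double bond, and N9-C8 and C4-N2 each drop to a single bond. The step drawn here, read from left to right, is a ring closure of an alpha-diazoimine to a 1,2,3-triazole. The reactant `COC(=O)[C:4](/[CH:8]=[N:9]/COC(C)=O)=[N+:2]=[N-:7]` is an open chain that holds a diazo unit: C4 is double-bonded to N2, which bears the formal positive charge, and N2 is double-bonded to the terminal N7, which bears the formal negative charge. C4 also holds a methyl ester group and is joined by a single bond to C8. C8 bears one hydrogen and a double bond to the imine nitrogen N9, and N9 carries an acetoxymethyl group. The terminal nitrogen N7 and the imine nitrogen N9 are the two atoms that must meet. In the product `COC(=O)[c:4]1[cH:8][n:9](COC(C)=O)[n:7][n:2]1` the new N9-N7 bond closes a five-membered ring of C4, C8, N9, N7 and N2, with no formal charges as drawn: N9 now bears N7, C8 and the acetoxymethyl group. On geometries from B3LYP-D3(BJ)/def2-SVP throughout: electronic energies in the gas phase, with barriers from the reactant at its lowest located minimum. Between M06-2X/def2-TZVP and ωB97M-V/def2-TZVP this step's barrier moves by -2.9 kcal/mol: from 14.2 kcal/mol to 11.3 kcal/mol. Eight of ten of the 80 steps of its class computed alike show a move between -3.0 kcal/mol and -1.9 kcal/mol, with a median of -2.4 kcal/mol: this step lies inside that span. Take the barrier at M06-2X/def2-TZVP of a next step computed alike and add the median of its class; the barrier at ωB97M-V/def2-TZVP should lie within 0.6 kcal/mol of that: the sum lay that near in eight of ten or more of the steps counted. 2.9 kcal/mol is this step's miss with nothing added, 0.5 kcal/mol its miss with the median added (14.2 kcal/mol gives 11.8 kcal/mol, against 11.3 kcal/mol at ωB97M-V/def2-TZVP); the second is within the allowance. This step belongs to the 80 steps counted.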